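`[N-:5]=[N+:3]=[O:9].C[C:4](CC#N)=[CH2:1]>>C[C@:4]1(CC#N)[N:5]=[N:3][O:9][CH2:1]1`

`[N-:5]=[N+:3]=[O:9].C[C:4](C1CCC1)=[CH2:1]>>C[C@:4]1(C2CCC2)[N:5]=[N:3][O:9][CH2:1]1`

The pair shown is made of two reactions of a single class: each time, from left to right as drawn, a 1,3-dipolar cycloaddition of nitrous oxide to an alkene.

The cyanomethyl member and the cyclobutyl member share their left-hand side in all but one group: nitrous oxide, with the atom chain N5, N3, O9, and an alkene whose double bond joins the methylene end C1 to C4, which carries a methyl group and the group that varies. The right-hand side of each is one molecule, a ring of five atoms: C4, N5, N3, O9 and C1. Two bonds form, O9-C1 and N5-C4, and these close the ring. The C1-C4 bond drops to a single bond, and so does the O9-N3 bond. Each of those atom pairs remains joined, so what is gone from the left-hand side is the second bond of each double bond. The one group that is changed stands directly on C4, an atom whose bonds change: on the left-hand side C4 is an alkene carbon, on the right-hand side a ring carbon bonded to N5 and C1. In the cyanomethyl member a methylene carbon is joined to C4, and the cyano group is attached to that carbon. In the cyclobutyl member a four-membered carbon ring is joined to C4 through one of its atoms.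

The four numbers rest on the structures optimised at B3LYP-D3(BJ)/def2-SVP, on which the harmonic frequencies are computed at the same level; both reaction energies are defined alike: the difference between the separate, relaxed molecules of the two sides, with the left-hand side subtracted; a difference of 1.0 kcal/mol or less is too close to call; above that, the lower reaction energy is the more negative or less positive one; neither the level nor the medium changes: each number is a reaction energy at B3LYP-D3(BJ)/def2-SVP in the gas phase; each free energy is that of ideal gases at 1 atm and 298.15 K; where two molecules become one, the free motion of two is traded for vibration in one, and the entropy so lost puts the reaction energy in free energy above the electronic one.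

In electronic energy the reaction energy of the cyanomethyl member is -6.8 kcal/mol and that of the cyclobutyl member -9.0 kcal/mol; the cyclobutyl member's reaction energy is the lower of the two, by 2.2 kcal/mol.

The cyanomethyl member's reaction energy in free energy amounts to 7.4 kcal/mol, the cyclobutyl member's to 5.3 kcal/mol, so that the cyclobutyl member lies 2.1 kcal/mol lower.

The difference, the cyclobutyl member's reaction energy less the cyanomethyl member's, is itself a reaction energy: that of a formal exchange, the cyclobutyl member's reaction run forwards and the cyanomethyl member's run backwards.

The shifts from electronic energy to free energy are +14.2 kcal/mol (the cyanomethyl member) and +14.3 kcal/mol (the cyclobutyl member); the difference between the two changes by 0.1 kcal/mol, from -2.2 kcal/mol to -2.1 kcal/mol.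

For 242 counted pairs from 211 reactions of the class, a reaction energy shifts by 14.5 kcal/mol in the median, a difference by 0.4 kcal/mol (sizes only); eight in ten differences change by 0.9 kcal/mol at most; ranking is possible in electronic energy for 177 pairs: in free energy the ranking comes out the same in 162, opposite in none, too close to call in 15; this pair was itself counted for the class.

If a further pair from the class is to be judged, carry the difference in electronic energy over unchanged; eight times out of ten the difference in free energy lies within 0.9 kcal/mol of that; of the 177 ranked pairs the ranking survives in 162; one reaction energy alone shifts by 14.5 kcal/mol in the median, at least double the 0.4 kcal/mol of a difference; agreement between the two settings is counted; the accuracy of the harmonic treatment is a separate matter.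

This pair: a change of 0.1 kcal/mol in the difference, within the 0.9 kcal/mol that covers eight pairs in ten; the cyclobutyl member stays the lower member, in electronic energy and in free energy.

How often such an estimate holds was counted on some computed cases of the class; for further cases it may hold less often.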